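Let us take the marker and start with the ring of atoms in which the bonds change, writing the whole step out on the board: `c1ccc([CH:6]=[N+:4]=[N-:3])cc1.CCOC[C:8]#[CH:9]>>CCOC[C:8]1=[CH:9][C@H:6](c2ccccc2)[N:4]=[N:3]1`.

At the saddle point the reacting atoms C6, N4, N3, C8 and C9 form a ring of five. As drawn, from left to right, this step is a 1,3-dipolar cycloaddition of a diazo compound to an alkyne.

We read the left side atom by atom. C6 carries the phenyl group and one hydrogen, and it is bonded to N4, which is bonded in turn to the end nitrogen N3. In the other molecule, C8 carries the ethoxymethyl group and C9 carries a hydrogen. Two bonds form, C6-C9 and N3-C8. On the right, C6 holds phenyl, hydrogen, N4 and C9. C6-N4 drops to a single bond. C8-C9 is drawn triple on the left and double on the right.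

We find the saddle point and the minima on both sides by optimising at B3LYP-D3(BJ)/def2-SVP, and every other level here is a single point on those geometries. So we have two questions for the board. How high is this saddle point above the separated molecules? And how far does that number differ from level to level?

Unless something else is named, barriers are counted from the separated molecules and given in electronic energy, in the gas phase, at B3LYP-D3(BJ)/def2-SVP.

We take the levels in the order their names suggest: B3LYP/6-31G(d) shares its opening name with the geometry's own level, and ωB97M-V/def2-TZVP bears a new one. From B3LYP-D3(BJ)/def2-SVP to B3LYP/6-31G(d)//B3LYP-D3(BJ)/def2-SVP the barrier, counted from the separated molecules, rises by 5.0 kcal/mol; both barriers are in electronic energy in the gas phase. Now we turn to the other name: from B3LYP-D3(BJ)/def2-SVP to ωB97M-V/def2-TZVP//B3LYP-D3(BJ)/def2-SVP the barrier, counted from the separated molecules, rises by 3.4 kcal/mol; both barriers are in electronic energy in the gas phase.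

With those shifts on the board, we write up the barriers themselves, starting from the geometry's own level. The calculation gives a barrier of 12.2 kcal/mol in electronic energy above the separated molecules at B3LYP-D3(BJ)/def2-SVP in the gas phase. Next in our order comes a barrier of 17.2 kcal/mol in electronic energy above the separated molecules at B3LYP/6-31G(d)//B3LYP-D3(BJ)/def2-SVP in the gas phase. The remaining entry in this column is a barrier of 15.6 kcal/mol in electronic energy above the separated molecules at ωB97M-V/def2-TZVP//B3LYP-D3(BJ)/def2-SVP in the gas phase.

Now we look at the two ends of the step, the separated molecules on the left and `CCOCC1=C[C@H](c2ccccc2)N=N1` on the right. How far apart do they lie at each level? Our new column opens with a reaction energy of -49.6 kcal/mol in electronic energy between the separate, relaxed molecules of the two sides at B3LYP-D3(BJ)/def2-SVP in the gas phase. Beneath it we write a reaction energy of -46.8 kcal/mol in electronic energy between the separate, relaxed molecules of the two sides at B3LYP/6-31G(d)//B3LYP-D3(BJ)/def2-SVP in the gas phase. The column closes with a reaction energy of -53.1 kcal/mol in electronic energy between the separate, relaxed molecules of the two sides at ωB97M-V/def2-TZVP//B3LYP-D3(BJ)/def2-SVP in the gas phase.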